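Look at what sits on the reacting carbons of `O=[N+]([O-])/[CH:2]=[CH:9]/[CH:7]=[CH2:1]` and `O=C1C[C:8](=[CH2:3])C(=O)O1`. C2 carries the nitro group at one end of the four-carbon chain, and C1 at the other end is a plain methylene. C8 carries a ring carbonyl of the anhydride and a ring methylene, and C3 is a plain methylene joined to it by a double bond. The step as drawn is `O=[N+]([O-])/[CH:2]=[CH:9]/[CH:7]=[CH2:1].O=C1C[C:8](=[CH2:3])C(=O)O1>>O=C1C[C@:8]2(C(=O)O1)[C@H:2]([N+](=O)[O-])[CH:9]=[CH:7][CH2:1][CH2:3]2`. C1-C3 and C2-C8 form, and a six-membered ring closes. C7-C9 rises to a double bond, while C1-C7, C9-C2 and C3-C8 each drop to a single bond.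

The step drawn here, read from left to right, is a Diels-Alder reaction.

The forecaster reasoned that the nitro group left the chain electron-poor. It reasoned that the carbonyl at C8 left the other partner electron-poor too. Neither partner should then donate into the other, and the frontier orbital gap should stay large. Forming a quaternary carbon at C8 next to the nitro-bearing C2 should add a further penalty. Both costs should add to the barrier. The forecaster reasoned that trading two pi bonds for two sigma bonds should be downhill. It thought the quaternary centre and the lost conjugation would trim that somewhat.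

How high is the climb? For this step, barriers are counted from the separated molecules; unless something else is named they are given in electronic energy, in the gas phase, at ωB97M-V/def2-TZVP//B3LYP-D3(BJ)/def2-SVP. The calculation finds a barrier of 18.2 kcal/mol in electronic energy above the separated molecules at ωB97M-V/def2-TZVP//B3LYP-D3(BJ)/def2-SVP in the gas phase. For the height of that climb, the blind forecast of 26.0 kcal/mol for the barrier in electronic energy above the separated molecules at ωB97M-V/def2-TZVP//B3LYP-D3(BJ)/def2-SVP in the gas phase was 7.8 kcal/mol too high.

Zero-point energy is the vibrational energy a molecule keeps even at absolute zero. With that term in, the same saddle point has a barrier of 19.9 kcal/mol in electronic energy with zero-point energy above the separated molecules at ωB97M-V/def2-TZVP//B3LYP-D3(BJ)/def2-SVP in the gas phase. Enthalpy offers a barrier of 19.2 kcal/mol in enthalpy above the separated molecules at ωB97M-V/def2-TZVP//B3LYP-D3(BJ)/def2-SVP in the gas phase. Moving to free energy, the saddle point has a barrier of 33.6 kcal/mol in free energy (harmonic, 1 atm) above the separated molecules at ωB97M-V/def2-TZVP//B3LYP-D3(BJ)/def2-SVP in the gas phase. A separate treatment of the low modes gives a barrier of 34.4 kcal/mol in free energy (low modes after Grimme, 1 atm) above the separated molecules at ωB97M-V/def2-TZVP//B3LYP-D3(BJ)/def2-SVP in the gas phase. The standard state is the remaining choice, and it brings a barrier of 31.7 kcal/mol in free energy (harmonic, 1 M) above the separated molecules at ωB97M-V/def2-TZVP//B3LYP-D3(BJ)/def2-SVP in the gas phase and a barrier of 32.5 kcal/mol in free energy (low modes after Grimme, 1 M) above the separated molecules at ωB97M-V/def2-TZVP//B3LYP-D3(BJ)/def2-SVP in the gas phase.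

Turning to the method, with the saddle point and the minima on both sides kept as optimised at B3LYP-D3(BJ)/def2-SVP, the barrier in electronic energy above the separated molecules in the gas phase comes to 10.0 kcal/mol at B3LYP-D3(BJ)/def2-SVP, 17.4 kcal/mol at M06-2X/def2-TZVP, 17.4 kcal/mol at ωB97X-D/6-311+G(d,p), 14.8 kcal/mol at ωB97X-D/def2-SVP and 18.2 kcal/mol at ωB97M-V/def2-TZVP. Set against B3LYP-D3(BJ)/def2-SVP, M06-2X/def2-TZVP//B3LYP-D3(BJ)/def2-SVP raises the barrier, counted from the separated molecules, by 7.4 kcal/mol, both in electronic energy in the gas phase. In the same comparison, set against B3LYP-D3(BJ)/def2-SVP, ωB97X-D/6-311+G(d,p)//B3LYP-D3(BJ)/def2-SVP raises the barrier, counted from the separated molecules, by 7.4 kcal/mol, both in electronic energy in the gas phase. Likewise, set against B3LYP-D3(BJ)/def2-SVP, ωB97X-D/def2-SVP//B3LYP-D3(BJ)/def2-SVP raises the barrier, counted from the separated molecules, by 4.8 kcal/mol, both in electronic energy in the gas phase.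

The step closes with a -36.1 kcal/mol reaction energy in electronic energy between the minima at the two ends of the path at ωB97M-V/def2-TZVP//B3LYP-D3(BJ)/def2-SVP in the gas phase. Another method gives a -32.0 kcal/mol reaction energy in electronic energy between the minima at the two ends of the path at B3LYP-D3(BJ)/def2-SVP in the gas phase. The step also carries a -47.2 kcal/mol reaction energy in electronic energy between the separate, relaxed molecules of the two sides at ωB97M-V/def2-TZVP//B3LYP-D3(BJ)/def2-SVP in the gas phase. For where the step ends, the blind forecast of -36.0 kcal/mol for the reaction energy in electronic energy between the separate, relaxed molecules of the two sides at ωB97M-V/def2-TZVP//B3LYP-D3(BJ)/def2-SVP in the gas phase was 11.2 kcal/mol too high.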